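Before any energy is trusted, what can be read off the drawing? The azide `CN=[N+]=[N-]` carries a methyl group on one end nitrogen and nothing on the other. The alkene `C/C=C\C1OCCO1` is cis and has two unlike ends: one carbon bears a methyl group, the other an acetal ring of five atoms with two oxygens in it. Two orientations are open, and each has to be written out with labels. Path 2 is `C[N:4]=[N+:1]=[N-:7].C/[CH:5]=[CH:9]\C1OCCO1>>C[N:4]1[N:1]=[N:7][C@H:5](C)[C@@H:9]1C1OCCO1`, and path 1 is `C[N:4]=[N+:1]=[N-:7].C/[CH:5]=[CH:9]\C1OCCO1>>C[N:4]1[N:1]=[N:7][C@@H:9](C2OCCO2)[C@H:5]1C`.

In these labels N4 bears the methyl group of the azide, N1 stands in the middle and N7 is the bare end. On the alkene, C5 bears the methyl group and C9 the acetal ring. Which new bonds does each path need? On path 2, N4-C9 forms and N7-C5 forms, giving `C[C@H:5]1[N:7]=[N:1][N:4](C)[C@H:9]1C1OCCO1`. On path 1, N4-C5 forms and N7-C9 forms, giving `C[C@@H:5]1[C@H:9](C2OCCO2)[N:7]=[N:1][N:4]1C`. Both paths share one change in the old bonds: C5-C9 drops to a single bond, and so does N4-N1. The real difference lies in the neighbours. In the ring from path 2, N4 stands next to the carbon with the acetal ring; in the ring from path 1, it stands next to the carbon with the methyl group.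

What might one guess from this alone? The forecaster reasoned that N4 would be the nucleophilic end of the azide and N7 the electrophilic end. It judged that the acetal ring and the methyl group would polarise the alkene only slightly, and that path 1 would pair the ends in the matching way. The forecaster thought that the methyl group on N4 would sit over the carbon under attack. On path 2 the acetal ring would then be pushed into the region of that methyl group, which should raise the barrier. The forecaster expected that path 1 would have the lower barrier.

What follows is electronic energy at ωB97M-V/def2-TZVP on geometries from B3LYP-D3(BJ)/def2-SVP in the gas phase, with each barrier counted from the separated molecules, wherever nothing else is named. The blind forecast that path 1 would have the lower barrier does not hold: the barrier in electronic energy above the separated molecules at ωB97M-V/def2-TZVP//B3LYP-D3(BJ)/def2-SVP in the gas phase on path 2, 18.5 kcal/mol, and that on path 1, 19.0 kcal/mol, are about the same.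

What has to be known next is the geometry of the two saddle points behind these barriers. Bond orders are Wiberg bond orders in the IAO basis and charges are IAO charges, at B3LYP-D3(BJ)/def2-SVP. In both paths the reacting atoms form a ring of five atoms at the saddle point. How long are the forming bonds there? N4-C9 at the transition state of path 2, 2.17 Å, is longer than N7-C5, 2.12 Å. N4-C5 at the transition state of path 1, 2.18 Å, and N7-C9, 2.16 Å, are about the same. And where on each path does the saddle point lie? The transition state is early in both paths.

How far apart do the two saddle points lie in energy? The barrier in electronic energy above the separated molecules at ωB97M-V/def2-TZVP//B3LYP-D3(BJ)/def2-SVP in the gas phase of path 1 and that of path 2 lie 0.5 kcal/mol apart, which counts as about the same. Path 2 and path 1 lie too close to name a winner.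

Is there any difference in charge at the ends of the azide? The two paths are about the same in the charge on N4 and the charge on N7, all at the transition state. What about the alkene carbons, where the two paths bring in different partners? Path 2 has -0.12 e on C9 at the transition state of path 2 and -0.12 e on C5. Path 1 has -0.09 e on C5 at the transition state of path 1 and -0.18 e on C9.

What of the two products, once relaxed? The reaction energy in electronic energy between the separate, relaxed molecules of the two sides at ωB97M-V/def2-TZVP//B3LYP-D3(BJ)/def2-SVP in the gas phase on path 1, -34.1 kcal/mol, is higher than that on path 2, -35.5 kcal/mol.

One check remains: the same two saddle points, taken with the method that supplied the geometries. There, the barrier in electronic energy above the separated molecules at B3LYP-D3(BJ)/def2-SVP in the gas phase on path 2, 11.4 kcal/mol, and that on path 1, 11.8 kcal/mol, are about the same.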